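`CCC[C@@:5]1(C)[CH:3]=[CH:4][C:2]1=O`

Notes to self, starting from the drawing. The reactant is a four-membered ring of carbons. C5 is the ring carbon with the substituents: a methyl group and a propyl group, and no hydrogen. It is drawn as a stereocentre. Its two ring neighbours are C2 and C3. C2 is the carbonyl carbon, with its oxygen doubly bonded outside the ring, and it has C4 as its other ring neighbour. C3 and C4 each carry one hydrogen and share the ring double bond, so C4 stands between C3 and the carbonyl carbon, and C3 stands between C4 and the carbon with the two alkyl groups.

The step as drawn: `CCC[C@@:5]1(C)[CH:3]=[CH:4][C:2]1=O>>CCC/[C:5](C)=[CH:3]\[CH:4]=[C:2]=O`. The step drawn here, read from left to right, is an electrocyclic ring opening of a cyclobutenone to a vinylketene.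

Reading across the arrow, the ring is gone and the atoms form an open chain: C5, C3, C4, C2, then the oxygen. C2-C5 breaks. C3-C5 rises to a double bond. C2-C4 rises to a double bond. C4-C3 drops to a single bond. Every bond of the chain links atoms that were already bonded in the ring. The methyl and propyl groups stay on C5, and C2 keeps its oxygen, so the carbonyl carbon ends up with double bonds on both sides.

Two things to work out: how C2-C5 breaks along the path, and how high the path climbs. Along the path the bonds change in one stage. Conventions for these notes: energies are given in electronic energy at B3LYP-D3(BJ)/def2-SVP in the gas phase, unless something else is named, and a barrier is counted from the minimum at the reactant end of the path. By bond order is meant the Wiberg bond order in the IAO basis, by charge the IAO charge.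

The bond to watch along the path is C2-C5. At 22% of the stretch of the path in which the bonds change the electronic energy at B3LYP-D3(BJ)/def2-SVP in the gas phase is 14.0 kcal/mol above the minimum at the reactant end of the path, with C2-C5 at 1.79 Å (bond order 0.77). At what point on the path is C2-C5 half changed? C2-C5 is half changed at 54% of the stretch of the path in which the bonds change. Where does the transition state lie? The transition state lies at 60% of that stretch. How far has the bond change come there? Judged by how far the bond change has come at the transition state, 59% (under 40% early, over 60% late), the transition state is central; the per cent of the stretch says where it lies on the way, which is another measure. How high is the barrier? The calculation gives a barrier of 26.9 kcal/mol at B3LYP-D3(BJ)/def2-SVP in the gas phase, in electronic energy, above the minimum at the reactant end of the path. Right beside it stands a barrier of 30.4 kcal/mol at ωB97M-V/def2-TZVP//B3LYP-D3(BJ)/def2-SVP in the gas phase, in electronic energy, above the minimum at the reactant end of the path.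

Past the transition state, C2-C5 is again the bond to read. At 98% of the stretch of the path in which the bonds change the electronic energy at B3LYP-D3(BJ)/def2-SVP in the gas phase is 16.1 kcal/mol above the minimum at the reactant end of the path, with C2-C5 at 2.45 Å (bond order 0.11). The point at 98% of that stretch is not the path's end: its energy stands 23.1 kcal/mol above the minimum at the product end of the path. The step has a -7.0 kcal/mol reaction energy at B3LYP-D3(BJ)/def2-SVP in the gas phase, in electronic energy, between the minima at the two ends of the path.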